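Start with who sits where in `COC(=O)[CH:6]=[N+:3]=[N-:4].c1cc([C:1]#[CH:9])co1>>COC(=O)[C@H:6]1[N:3]=[N:4][CH:9]=[C:1]1c1ccoc1`. The methyl ester group stands on C6, the carbon of the diazo group, and C6 also carries one hydrogen and is bonded to N3. N4 is the end nitrogen. The furan ring stands on C1, one end of the alkyne, while the other end, C9, carries only a hydrogen. So the ester and the furan ring end up on neighbouring ring atoms of the product, joined through the new bond between their carbons.

What changes can be read straight off the drawing. Two bonds form, C6-C1 and N4-C9, and a ring closes through C6, N3, N4, C9 and C1. C6-N3 drops to a single bond. C1-C9 is a triple bond on the left and a double bond on the right.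

As drawn, from left to right, this step is a 1,3-dipolar cycloaddition of a diazo compound to an alkyne.

The saddle point and the minima on both sides were optimised at B3LYP-D3(BJ)/def2-SVP in the gas phase, and every other level here is a single point on those geometries. As someone who reads such figures before planning a reaction, I have three plain questions. How high is the barrier for this pair? How far does that figure differ from level to level on the same structures? And what is the energy difference between the two sides of the arrow?

What follows is electronic energy at B3LYP-D3(BJ)/def2-SVP in the gas phase, with each barrier counted from the separated molecules, wherever nothing else is named. The geometry's own level puts this step at a 16.3 kcal/mol barrier at B3LYP-D3(BJ)/def2-SVP in the gas phase, in electronic energy, above the separated molecules. Now take the dispersion term out and keep the basis set. That level gives a 24.1 kcal/mol barrier at B3LYP/def2-SVP//B3LYP-D3(BJ)/def2-SVP in the gas phase, in electronic energy, above the separated molecules. Then change the basis set as well. Here the calculation has a 22.4 kcal/mol barrier at B3LYP/6-31G(d)//B3LYP-D3(BJ)/def2-SVP in the gas phase, in electronic energy, above the separated molecules.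

Now the two sides of the arrow, with the levels in the same order. The geometry's own level gives a -48.5 kcal/mol reaction energy at B3LYP-D3(BJ)/def2-SVP in the gas phase, in electronic energy, between the separate, relaxed molecules of the two sides. The next entry is a -40.8 kcal/mol reaction energy at B3LYP/def2-SVP//B3LYP-D3(BJ)/def2-SVP in the gas phase, in electronic energy, between the separate, relaxed molecules of the two sides. The last one comes out as a -45.0 kcal/mol reaction energy at B3LYP/6-31G(d)//B3LYP-D3(BJ)/def2-SVP in the gas phase, in electronic energy, between the separate, relaxed molecules of the two sides.

I want the level written beside every barrier quoted for this saddle point, and the gaps between the levels spelled out. The dispersion term comes first. At B3LYP-D3(BJ)/def2-SVP, in electronic energy, the D3(BJ) dispersion term lowers the barrier, counted from the separated molecules, by 7.8 kcal/mol. Then comes the level with the other basis set. Going from B3LYP-D3(BJ)/def2-SVP to B3LYP/6-31G(d)//B3LYP-D3(BJ)/def2-SVP, in electronic energy in the gas phase, raises the barrier, counted from the separated molecules, by 6.1 kcal/mol (this shift includes the effect of dropping the dispersion correction).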